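Look with me at the step as drawn: `C[C:5]([O:3][C@H:7](c1ccccc1Cl)[CH:6]=[CH2:2])=[CH2:8]>>C[C:5](=[O:3])[CH2:8][CH2:2]/[CH:6]=[CH:7]/c1ccccc1Cl`. What sits on the reacting atoms? C7 carries O3, C6, one hydrogen and a benzene ring with a chlorine on the ring carbon next to the point of attachment. C5 carries a methyl group, O3 and the methylene end C8. C2 is the other methylene end, doubly bonded to C6. So O3 links two carbon fragments, and each of them holds a carbon-carbon double bond. What has to change? Reading from left to right, C8-C2 forms and O3-C7 breaks. C5-O3 rises to a double bond, and so does C7-C6, while C8-C5 and C6-C2 each drop to a single bond. On the right, the chlorine-bearing ring hangs on the new carbon-carbon double bond, and O3 is a carbonyl oxygen.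

As drawn, from left to right, this step is a Claisen-type [3,3]-sigmatropic rearrangement of an allyl vinyl or allyl aryl ether, sulfide or amine.

The saddle point and the minima on both sides were optimised at B3LYP-D3(BJ)/def2-SVP, and at the saddle point the reacting atoms form a ring of six atoms, in a boat. Every other level you meet here is a single point on those same geometries. What is open? How high is the barrier, what is the reaction energy, and how far do those numbers differ from level to level?

Unless something else is named, an energy here is an electronic energy at B3LYP-D3(BJ)/def2-SVP in the gas phase and a barrier is counted from the reactant at its lowest located minimum. Start with the level of the geometry itself, where the calculation gives a barrier that comes to 28.0 kcal/mol in electronic energy above the reactant at its lowest located minimum at B3LYP-D3(BJ)/def2-SVP in the gas phase. Across the step you have a reaction energy that comes to -21.9 kcal/mol in electronic energy between the reactant and the product, each at its lowest located minimum at B3LYP-D3(BJ)/def2-SVP in the gas phase.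

Now, what happens if you change the basis set alone? You get a barrier that comes to 25.4 kcal/mol in electronic energy above the reactant at its lowest located minimum at B3LYP-D3(BJ)/def2-TZVP//B3LYP-D3(BJ)/def2-SVP in the gas phase. Set against B3LYP-D3(BJ)/def2-SVP, B3LYP-D3(BJ)/def2-TZVP//B3LYP-D3(BJ)/def2-SVP lowers the barrier, counted from the reactant at its lowest located minimum, by 2.6 kcal/mol; both barriers are in electronic energy in the gas phase. The step itself comes to a reaction energy that comes to -22.4 kcal/mol in electronic energy between the reactant and the product, each at its lowest located minimum at B3LYP-D3(BJ)/def2-TZVP//B3LYP-D3(BJ)/def2-SVP in the gas phase.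

Next, keep that basis set and change the functional. What do you find? You find a barrier that comes to 29.5 kcal/mol in electronic energy above the reactant at its lowest located minimum at PBE0-D3(BJ)/def2-TZVP//B3LYP-D3(BJ)/def2-SVP in the gas phase. Set against B3LYP-D3(BJ)/def2-SVP, PBE0-D3(BJ)/def2-TZVP//B3LYP-D3(BJ)/def2-SVP raises the barrier, counted from the reactant at its lowest located minimum, by 1.5 kcal/mol; both barriers are in electronic energy in the gas phase. Across the step there is a reaction energy that comes to -23.7 kcal/mol in electronic energy between the reactant and the product, each at its lowest located minimum at PBE0-D3(BJ)/def2-TZVP//B3LYP-D3(BJ)/def2-SVP in the gas phase.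

One level remains, with another functional and another basis set. What does it give you? It comes out with a barrier that comes to 36.7 kcal/mol in electronic energy above the reactant at its lowest located minimum at M06-2X/6-31G(d)//B3LYP-D3(BJ)/def2-SVP in the gas phase. For the step you read a reaction energy that comes to -21.5 kcal/mol in electronic energy between the reactant and the product, each at its lowest located minimum at M06-2X/6-31G(d)//B3LYP-D3(BJ)/def2-SVP in the gas phase. Set against B3LYP-D3(BJ)/def2-SVP, M06-2X/6-31G(d)//B3LYP-D3(BJ)/def2-SVP raises the barrier, counted from the reactant at its lowest located minimum, by 8.7 kcal/mol; both barriers are in electronic energy in the gas phase.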